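`C(c1c[n:4][n:2]([c:6]1[CH3:8])-[c:3]1[c:9](ccc[n:7]1)[C:1]([F:5])(F)F)(Nc1c(ccc(c1)C(=O)NC1CC1)C)=O`

You asked what moves here, and the answer is a single bond, N2-C3, the link between a pyrazole ring and a pyridine ring. This is the whole molecule: `C(c1c[n:4][n:2]([c:6]1[CH3:8])-[c:3]1[c:9](ccc[n:7]1)[C:1]([F:5])(F)F)(Nc1c(ccc(c1)C(=O)NC1CC1)C)=O`. No bond forms or breaks: this is a biaryl-type turn through the plane. The pyrazole also carries an amide on the ring carbon next to C6, and that amide leads to a benzene ring with a methyl group and a cyclopropyl amide, all of it far from the turning bond. A neural network potential named OrbMol v2 yielded the energies and structures. The bond has four ring neighbours, N4 and C6 on the pyrazole side and N7 and C9 on the pyridine side. Next to the axis, C9 bears a trifluoromethyl group, N7 is bare, C6 bears a methyl group and N4 is bare. H8 is a hydrogen of the methyl group, and F5 is a fluorine of the trifluoromethyl group.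

Now take the drawing and ask a few questions. Which edge of one ring passes which edge of the other? How far apart do the rings turn at each point? Which atoms meet as they pass? Does anything besides the rings move? What does the climb cost, and do the two ends differ in energy?

At the saddle point C6 faces N7 and N4 faces C9. The passage with C6 facing C9 was not computed. The angle between the two ring planes goes from about 50° in the form it leaves to 1° at the transition state and to about 55° in the form it reaches. The torsion C6-N2-C3-C9 is -179° in the transition structure. The angle N4-N2-C3 stays at 119° throughout.

Look next at the two edges as they pass. On the edge where C6 faces N7, the closest contact at the transition state is H8···N7 at 2.57 Å. Where N4 passes C9, N4···F5 closes to 2.69 Å in the transition structure. The group joined through C9-C1 turns as well. The torsion C3-C9-C1-F5 measures 62° at the saddle.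

Last come the energies, for a start and an end that share one drawing. Barriers count from the starting form, as gas-phase electronic energy. From there the molecule makes a climb of 4.8 kcal/mol to the saddle point. A single starting conformer stands behind the barrier. End minus start is 0.2 kcal/mol, too little to call one the lower. The potential stands in for ωB97M-V in def2-TZVPD.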